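The bonds to be made and broken are read from the labelled reaction `CC(=O)[C:8]1=[CH:10][C@H:4]2[C:1](=O)[O:6][C@:3]1(C(F)(F)F)[CH:2]=[CH:5]2>>O=[C:1]=[O:6].CC(=O)[c:8]1[c:3](C(F)(F)F)[cH:2][cH:5][cH:4][cH:10]1`. As drawn, from left to right, this step is a retro-Diels-Alder loss of carbon dioxide from the bicyclic adduct of a 2-pyrone and an alkyne. Two bonds break, C4-C1 and C3-O6, and no new bond joins atoms that were apart in the reactant. The reactant is a bicycle with C3 and C4 as its bridgeheads, linked by three bridges of two atoms each: C2 and C5 carry one carbon-carbon double bond, C8 and C10 carry a second, and O6 and C1 form the lactone bridge, a cyclic ester in which C1 is the carbonyl carbon. C3 bears the trifluoromethyl group and O6 besides C2 and C8. C4 bears a hydrogen atom and C1 besides C5 and C10. C8 bears an acetyl group, and C2, C5 and C10 each bear one hydrogen atom. The two carbon bridges and the two bridgeheads make up a six-membered carbocycle, and the lactone bridge spans it from C3 to C4. The lactone bridge leaves as carbon dioxide, in which O6-C1 rises to a double bond. The carbocycle left behind is a benzene ring, with the trifluoromethyl group on C3, the acetyl group on the adjacent C8, and a lone hydrogen atom as the substituent on C4. Gas phase, electronic energies, barriers from the reactant at its lowest located minimum; the geometries come from B3LYP-D3(BJ)/def2-SVP. This step's barrier is 15.2 kcal/mol at B3LYP-D3(BJ)/def2-SVP and 13.7 kcal/mol at B3LYP-D3(BJ)/def2-TZVP: it moves by -1.5 kcal/mol. Its class, 357 steps computed alike, has a median of -1.6 kcal/mol for that change, with eight of ten from -2.0 kcal/mol to -1.3 kcal/mol: this step lies inside that span. The barrier at B3LYP-D3(BJ)/def2-TZVP of a next step computed alike is estimated by its barrier at B3LYP-D3(BJ)/def2-SVP with the class's median added, give or take 0.4 kcal/mol: it held in eight of ten or more of these steps. With nothing added this step's barriers at B3LYP-D3(BJ)/def2-SVP and at B3LYP-D3(BJ)/def2-TZVP lie 1.5 kcal/mol apart; adding the median gives 13.6 kcal/mol and leaves 0.1 kcal/mol: within the allowance. This step belongs to the 357 steps counted.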